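`C=C/[CH:7]=[N+:8](/C)[CH2-:4].COCC[C:9]#[CH:1]`

The ring where the bonds change has five atoms at the transition state: C7, N8 and C4 from one molecule, C1 and C9 from the other. These notes start with what each molecule brings. The three-atom piece is `C=C/[CH:7]=[N+:8](/C)[CH2-:4]`: C7 carries the vinyl group and is drawn double to N8, N8 carries a methyl group and a formal positive charge, and C4 is a methylene end with a formal negative charge. The other molecule is `COCC[C:9]#[CH:1]`: a terminal triple bond, with C1 holding its hydrogen and C9 holding the methoxyethyl chain. So each molecule has one end with a carbon substituent and one end without: C7 and C9 have one, C4 and C1 do not.

The fork is about which end meets which. C7 and C4 each have to bond to one of the triple-bond carbons, and there are two ways to pair them. One pairing joins C7 to C1 and C4 to C9: `C=C/[CH:7]=[N+:8](/C)[CH2-:4].COCC[C:9]#[CH:1]>>C=C[C@@H:7]1[N:8](C)[CH2:4][C:9](CCOC)=[CH:1]1`. This is the substituted carbon at unsubstituted carbon path, and it ends in `C=C[C@H:7]1[CH:1]=[C:9](CCOC)[CH2:4][N:8]1C`. The other pairing joins C7 to C9 and C4 to C1: `C=C/[CH:7]=[N+:8](/C)[CH2-:4].COCC[C:9]#[CH:1]>>C=C[C@H:7]1[N:8](C)[CH2:4][CH:1]=[C:9]1CCOC`. This is the substituted carbon at substituted carbon path, and it ends in `C=C[C@@H:7]1[C:9](CCOC)=[CH:1][CH2:4][N:8]1C`. The path names go by where C7 lands. Both products are five-membered rings with one nitrogen, and the formal charges are gone from both. Only the second product has the vinyl-bearing ring carbon bonded directly to the chain-bearing ring carbon. Two bonds form on each path. Both pairings treat the old bonds alike: C7-N8 drops to a single bond, and C1-C9 is drawn triple on the left and double on the right.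

Open questions. How are the charges spread over the triple-bond carbons at each saddle point? Which pairing has the smaller barrier, and by how much? Do the two new bonds grow evenly on each path? Does the pairing show in the reaction energy? And what do the barriers look like at the level used for the geometries?

Charges come up next. Charges are IAO charges and bond orders are Wiberg bond orders in the IAO basis, at B3LYP-D3(BJ)/def2-SVP. The pairing of C7 with C1 comes to a charge of -0.28 e on C1 at the transition state of the substituted carbon at unsubstituted carbon path, next to a charge of -0.07 e on C9. The pairing of C7 with C9 comes to a charge of -0.07 e on C9 at the transition state of the substituted carbon at substituted carbon path, next to a charge of -0.27 e on C1. Where on the way from molecules to ring do these saddle points lie? The transition state is early in both paths.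

Now the heights. What follows is electronic energy at ωB97M-V/def2-TZVP on geometries from B3LYP-D3(BJ)/def2-SVP in the gas phase, with each barrier counted from the separated molecules, wherever nothing else is named. For the two barriers, going from the substituted carbon at unsubstituted carbon path to the substituted carbon at substituted carbon path lowers the barrier in electronic energy above the separated molecules at ωB97M-V/def2-TZVP//B3LYP-D3(BJ)/def2-SVP in the gas phase by 1.3 kcal/mol, from 4.3 kcal/mol to 3.0 kcal/mol. The substituted carbon at substituted carbon path is favoured over the substituted carbon at unsubstituted carbon path, of the paths computed.

Next, the two transition states side by side. How evenly are the new bonds growing? The synchronicity at the transition state of the substituted carbon at unsubstituted carbon path, 0.89, is larger than that at the transition state of the substituted carbon at substituted carbon path, 0.75. Bond by bond, at the transition state of the substituted carbon at unsubstituted carbon path, C4-C9 and C7-C1 are about equally far along. One comparison covers the forming bonds and two charges at once: the two paths are about the same in the mean share of their change in bond order that the two forming bonds have made, the charge on C7 and the charge on C4, all at the transition state.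

Then the far end of each path, the two ring products. Does the pairing show there? The reaction energy in electronic energy between the separate, relaxed molecules of the two sides at ωB97M-V/def2-TZVP//B3LYP-D3(BJ)/def2-SVP in the gas phase on the substituted carbon at unsubstituted carbon path, -81.0 kcal/mol, and that on the substituted carbon at substituted carbon path, -81.1 kcal/mol, are about the same.

Last pair of barriers to keep in these notes: the barrier in electronic energy above the separated molecules at B3LYP-D3(BJ)/def2-SVP in the gas phase on the substituted carbon at substituted carbon path, -0.1 kcal/mol, is lower than that on the substituted carbon at unsubstituted carbon path, 2.1 kcal/mol.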